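How large is the barrier? I turn to the drawing.

`[NH:1]([C:3](=[O:7])[c:8]1n[nH]n[n:5]1)[c:4]1cc(cc(C(=O)C)c1[OH:6])OC`

A benzene ring carries a methoxy group, an acetyl group and a hydroxyl group at O6. Its C4 holds N1. N1 holds H1 and the carbonyl carbon C3, and C3 holds O7 and a tetrazole ring through C8. The moving part is C3-N1. No bond forms or breaks: this is a rotation around the carbon-nitrogen bond of an N-aryl amide. I have a ring on each side of that bond. Behind both energies and geometries stands OrbMol v2 (a neural network potential).

The forecaster had a note on the starting form, the drawing and the kind of step, and no number. It reasoned that the lone pair of N1 fed into the carbonyl, that rotation broke this overlap, and that the loss set the barrier, with the aryl group pulling it down and the electron-poor tetrazole pushing it back up. It took the start as the usual arrangement, with C4 on the side of O7 and H1 reaching toward N5 and O6, and judged that these contacts deepened the start and vanished at the saddle point, which put the barrier somewhat above that of a plain anilide. The hydroxyl, it judged, stayed tied to the acetyl group and counted for little. At the end it saw H1 beside O7, the contact with N5 gone, and the aryl ring pushed against the tetrazole, where it had to twist and give up conjugation, which placed the end further above the start than in a simple secondary amide. At the saddle point it pictured N1 pyramidalizing and its lone pair leaving the carbonyl, which stretched C3-N1 toward a single bond.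

Now I set that forecast beside the calculation. Barriers start from the starting minimum, in gas-phase electronic energy. The path crosses a 21.1 kcal/mol barrier. The path began from one starting conformer. The guess for the barrier, 19.0 kcal/mol, turned out 2.1 kcal/mol too low. Counted from the start, the final form is 7.5 kcal/mol higher. That leaves 13.6 kcal/mol for the reverse step. The guess of 7.0 kcal/mol for the end minus the start was 0.5 kcal/mol too low. OrbMol v2 approximates ωB97M-V with def2-TZVPD.

I trace the atoms next. C4 and H1 trade places: C4 is on the side of O7 in the starting form, H1 in the final form. The torsion angle O7-C3-N1-H1 goes from about 180° through 60° at the top of the barrier to about 0°. The torsion angle O7-C3-N1-C4 reads -69° at the top of the barrier, against about 0° in the starting form and about -165° in the final form. At the top of the barrier C4 and H1 straddle the carbonyl plane and lean toward O7.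

The bond itself comes after that. C3-N1 moves from 1.36 Å in the starting form to 1.44 Å at the top of the barrier and to 1.37 Å in the final form. The guess for the axis at the transition state, 1.43 Å, turned out 0.01 Å too short. At the top of the barrier C3-O7 is 1.20 Å; it is 1.21 Å in the starting form and 1.21 Å in the final form. The angle sum at N1 moves from 360° through about 340° at the top of the barrier to 359°.

Then I follow the contacts around H1. In the starting form H1···N5 is 2.3 Å, at the top of the barrier 3.5 Å, in the final form 3.9 Å. At the top of the barrier the contact H1···O6 measures 3.7 Å; it is 2.1 Å in the starting form and 3.5 Å in the final form.

The rings come last. A turn about C4-N1 comes with the motion. In the starting form the departure from flat about C3-C8 is about 5°, at the top of the barrier about 5°, in the final form about 25°. Just one of the two ways over the top was calculated.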